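A six-membered loop with a hydrogen hopping across it: that is what the forecaster pictured on seeing the structures. I follow the same path. I start from `C=[CH:8][CH:3](C)/[CH:2]=[CH:6]\[NH2:9]`. H9 sits on N9. N9 is bonded to C6, C6 is double-bonded to C2, C2 is bonded to C3, and C3 carries a methyl group and the vinyl carbon C8. That closes the loop of reacting atoms. The products are `[H]/[N:9]=[CH:6]/[CH:2]=[CH:3]\C` and `C=[CH2:8]`. I list what must happen. C8-H9 forms. N9-H9 breaks. C3-C8 breaks. The bond N9-C6 rises to a double bond. The bond C2-C6 drops to a single bond. The bond C3-C2 rises to a double bond. I commit to that list and move on.

Now the forecaster's reasoning toward a barrier. The forecaster thought that a hydrogen on an enamine nitrogen should be given up more willingly than one on carbon. It reasoned that the lone pair on nitrogen would already push electrons in the direction the step needs. The forecaster argued that the methyl group on C3 should help the new double bond there. It thought that conjugation in the product would ease the far part of the path. Against this, the forecaster reasoned that cutting a carbon-carbon single bond would cost energy. Weighing these, it expected a barrier below that of a plain hydrocarbon case.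

Then the geometry. The forecaster expected all bonds to change in one smooth, fairly even motion. The carbon-carbon bond should be clearly stretched at the top, and H9 was expected to stand roughly midway between its two partners. The forecaster judged that the saddle point would be central.

I turn to the calculation. I take the lengths one bond at a time. The hydrogen leaves nitrogen, and the starting point is N9-H9 at 1.02 Å at the reactant end of the path. At the top of the path the optimised structure has N9-H9 at 1.58 Å at the transition state. The forecast of 1.30 Å for N9-H9 is 0.28 Å shorter than the calculated value. On its other side the hydrogen shows C8-H9 at 1.20 Å, and the finished ethylene has C8-H9 at 1.10 Å at the product end of the path. At the saddle point H9 thus stands further toward C8 than the roughly midway position the forecaster expected.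

Next, the carbon-carbon bond that has to go. It begins with C3-C8 at 1.51 Å at the reactant end of the path. The saddle point holds C3-C8 at 1.85 Å at the transition state. On this distance, the forecast of 2.15 Å for C3-C8 is 0.30 Å longer than the calculated value.

How far has each bond come? I need a measure, and by bond order is meant the Wiberg bond order in the IAO basis, by charge the IAO charge, at B3LYP-D3(BJ)/def2-SVP. For the hydrogen's old bond, N9-H9 has covered 73% of the way to its product bond order at the transition state. For its new bond, C8-H9 has covered 68% of the way to its product bond order. For the carbon skeleton, C3-C8 has covered 41% of the way to its product bond order. The bonds have thus changed less evenly than the forecaster expected. I set the two breaking bonds side by side: the bond order of N9-H9 at the transition state, 0.26, is smaller than that of C3-C8, 0.60. As to sequence, along the path C3-C8 lags behind N9-H9, while along the path N9-H9 and C8-H9 change together. Over the whole path, the path has a single stage. I take the average too: the three forming and breaking bonds have made 61% of their change in bond order on average at the transition state. Where the saddle point stands is now settled: the blind forecast that the transition state would be central does not hold: the saddle point is late.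

What remains is the height. One convention comes in here: barriers are counted from the minimum at the reactant end of the path; unless something else is named they are given in electronic energy, in the gas phase, at M06-2X/def2-TZVP//B3LYP-D3(BJ)/def2-SVP. Between the ends, the computed path has a 23.0 kcal/mol reaction energy in electronic energy between the minima at the two ends of the path at M06-2X/def2-TZVP//B3LYP-D3(BJ)/def2-SVP in the gas phase. The climb itself comes out as a 65.4 kcal/mol barrier in electronic energy above the minimum at the reactant end of the path at M06-2X/def2-TZVP//B3LYP-D3(BJ)/def2-SVP in the gas phase. The blind forecast of 40.0 kcal/mol for the barrier in electronic energy above the minimum at the reactant end of the path at M06-2X/def2-TZVP//B3LYP-D3(BJ)/def2-SVP in the gas phase lies 25.4 kcal/mol under the calculated value.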